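The ring of atoms in which the bonds change is read from this reaction: `c1cc([C:1]([O:3][CH2:7][CH:2]=[CH2:8])=[S:9])ccn1>>c1cc([C:1](=[O:3])[S:9][CH2:8][CH:2]=[CH2:7])ccn1`.

The step drawn here, read from left to right, is a concerted [3,3] rearrangement of an O-allylic thiono compound to the S-allylic thiolo compound.

Which atoms make up that ring? At the saddle point the reacting atoms form a ring of six, in a chair: C1, O3, C7, C2, C8 and S9.

What does the reactant carry at these atoms? The central carbon C1 has a double bond to S9 and a single bond to O3, and its third bond goes to a pyridine ring, at the ring carbon opposite the nitrogen. O3 bears the allyl group. In that group C7 is the methylene bonded to O3, C2 carries one hydrogen, and C8 is the terminal methylene, double-bonded to C2.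

Which bonds change? The new bond S9-C8 forms, and O3-C7 breaks. C1-O3 rises to a double bond, and S9-C1 drops to a single bond. C7-C2 rises to a double bond, and C2-C8 drops to a single bond.

What is new in the product? The allyl group now stands on sulfur, attached through C8, with C7 as its terminal methylene, and C1 bears a carbonyl oxygen.

In this class one molecule passes through the saddle point; its barriers here are measured from the reactant at its lowest located minimum, at B3LYP-D3(BJ)/def2-SVP, on that level's own geometries and harmonic frequencies, the gas ideal at 1 atm, 298.15 K.

Zero-point energy, thermal enthalpy and entropy all change on the way up; the first two changes, and minus the temperature times the third, make the electronic barrier a free energy of activation.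

This step's barrier is 28.0 kcal/mol in electronic energy and 27.6 kcal/mol in free energy: a correction of -0.4 kcal/mol.

Over 236 counted steps of the class: a median correction of -0.9 kcal/mol, -1.6 kcal/mol to -0.1 kcal/mol for four in five; this step's correction lies inside that range.

On a further step of the class take 0.9 kcal/mol off the electronic barrier and keep a margin of 0.8 kcal/mol: that held in at least four of five counted steps.

Applied here the rule yields 27.1 kcal/mol, the calculation 27.6 kcal/mol; that leaves 0.5 kcal/mol, which is inside the margin.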